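`CC[C:9](C)=[N+:1]=[N-:2].CCO[C:7]#[CH:8]`

Bonds to account for. C9-C8 forms and N2-C7 forms. Those are the two new bonds. I check them against the drawn molecules. One partner is `CC[C:9](C)=[N+:1]=[N-:2]`. Here C9 bears a methyl and an ethyl group and is doubly bonded to N1, and N1 is doubly bonded to the terminal N2. N1 is drawn with a plus charge, N2 with a minus charge. The other partner is `CCO[C:7]#[CH:8]`. C7 bears the ethoxy group, and C8 is the end that bears the hydrogen.

Now I join them. The product is `CCO[C:7]1=[CH:8][C@@:9](C)(CC)[N:1]=[N:2]1`. In it C9-N1 drops to a single bond. The triple bond C8-C7 drops to a double bond. The formal charges on the two nitrogens are gone. C9 now has four different neighbours, so it is a stereocentre.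

What does the crossing point look like? At the saddle point the reacting atoms C9, N1, N2, C7 and C8 form a ring of five atoms. The saddle point and the minima on both sides were optimised at B3LYP-D3(BJ)/def2-SVP. Every other level named below is a single point on those structures.

I need a convention before any energy: barriers are counted from the separated molecules; unless something else is named they are given in electronic energy, in the gas phase, at B3LYP-D3(BJ)/def2-SVP.

How high is the barrier at the geometry's own level? What do the other levels make of it? I take them by name, the same functional with the other basis set, then the next two. In the calculation, the barrier in electronic energy above the separated molecules in the gas phase, always with the saddle point and the minima on both sides as optimised at B3LYP-D3(BJ)/def2-SVP, comes to 8.4 kcal/mol at B3LYP-D3(BJ)/def2-SVP, 7.3 kcal/mol at B3LYP-D3(BJ)/6-31G(d), 10.3 kcal/mol at M06-2X/6-31G(d) and 12.4 kcal/mol at ωB97X-D/6-311+G(d,p).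

Where does the product lie? I keep to the geometry's own level for this, and the calculation finds a reaction energy of -65.9 kcal/mol in electronic energy between the separate, relaxed molecules of the two sides at B3LYP-D3(BJ)/def2-SVP in the gas phase.

Now the shifts against the geometry's own level, in the same order. To begin, in electronic energy in the gas phase, the change from B3LYP-D3(BJ)/def2-SVP to B3LYP-D3(BJ)/6-31G(d)//B3LYP-D3(BJ)/def2-SVP lowers the barrier, counted from the separated molecules, by 1.1 kcal/mol. Next, in electronic energy in the gas phase, the change from B3LYP-D3(BJ)/def2-SVP to M06-2X/6-31G(d)//B3LYP-D3(BJ)/def2-SVP raises the barrier, counted from the separated molecules, by 1.9 kcal/mol. And then, in electronic energy in the gas phase, the change from B3LYP-D3(BJ)/def2-SVP to ωB97X-D/6-311+G(d,p)//B3LYP-D3(BJ)/def2-SVP raises the barrier, counted from the separated molecules, by 4.0 kcal/mol.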